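What sits on and next to the reacting atoms can be read directly from the structures as drawn: `[CH:9]#[N+:8][S-:5].C=CC(=O)[CH:7]=[CH2:4]>>C=CC(=O)[C@H:7]1[CH:9]=[N:8][S:5][CH2:4]1`. As drawn, from left to right, this step is a 1,3-dipolar cycloaddition of a nitrile sulfide to an alkene. The nitrile sulfide `[CH:9]#[N+:8][S-:5]` is a chain of three heavy atoms. Its carbon end, C9, carries one hydrogen beside the triple bond to N8. The central atom N8 bears the formal positive charge, and the terminal atom S5 bears the formal negative charge and has N8 as its one neighbour. The alkene partner `C=CC(=O)[CH:7]=[CH2:4]` is a ketone whose carbonyl carbon holds two vinyl groups, and one of these two groups reacts. In that group C7 is the inner carbon: it is bonded to the carbonyl carbon and carries one hydrogen. C4 is the outer carbon, a methylene end with two hydrogens and no substituent. The carbonyl group therefore stands directly on C7, and C4 has it two bonds away. The carbonyl oxygen and the second vinyl group are drawn unchanged on both sides of the equation. Two new bonds form: C9-C7 joins the carbon end of the nitrile sulfide to the inner alkene carbon, and S5-C4 joins its sulfur end to the methylene end. C7-C4 drops to a single bond. C9-N8, triple in the nitrile sulfide, is a double bond in the product. The product `C=CC(=O)[C@H:7]1[CH:9]=[N:8][S:5][CH2:4]1` carries a new five-membered ring of three carbons, one nitrogen and one sulfur, and holds no formal charge. C7, now a stereocentre, bears the carbonyl group with the second vinyl group on it.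

Counted from the complex of the two partners: electronic energies, gas phase, geometries from B3LYP-D3(BJ)/def2-SVP throughout. The two molecules first bind to a complex that lies 5.8 kcal/mol below them at B3LYP-D3(BJ)/def2-SVP; from the separated molecules the saddle point stands at 0.8 kcal/mol: the barriers here count from the complex, where the climb starts. The depth of the complex is no sharp number here: in a double-zeta basis close partners borrow each other's basis functions, and that lowers both the complex and the transition state by a few kcal/mol against the separated molecules. Between B3LYP-D3(BJ)/def2-SVP and ωB97M-V/def2-TZVP this step's barrier moves by +2.3 kcal/mol: from 6.6 kcal/mol to 8.9 kcal/mol. The 667 steps of its class computed alike show +2.8 kcal/mol in the median for that change, eight of ten between +1.7 kcal/mol and +4.0 kcal/mol: this step lies inside that span. The barrier at B3LYP-D3(BJ)/def2-SVP with the class's median added came within 1.2 kcal/mol of the barrier at ωB97M-V/def2-TZVP in eight of ten or more of these steps: allow for as much on a next step of the class. This step's own sum, 9.4 kcal/mol, misses its barrier at ωB97M-V/def2-TZVP by 0.5 kcal/mol: within the allowance; without the median added the miss is 2.3 kcal/mol; this step is itself among the 667 steps counted.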